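Start with what the drawing itself tells you: `C[Si](C)(C)C[C@H:4]1[CH2:3][CH2:6][C:2]1=O>>C[Si](C)(C)C[CH:4]=[C:2]=O.[CH2:3]=[CH2:6]`. On the left you have a four-membered ring, and its atoms run C2, C4, C3, C6 and back to C2. C2 is the carbonyl carbon, so it carries the one oxygen of the molecule's ring ketone, doubly bonded. C4, its neighbour in the ring, carries one hydrogen and a side chain, a methylene that bears a trimethylsilyl group. The silicon therefore stands one carbon away from C4. C3 and C6 are plain ring methylenes with nothing else attached: C3 is bonded to C4, and C6 is bonded to C2. What stands on the right of the arrow? Two molecules: a ketene that keeps the side chain on C4, and ethylene, made of C3 and C6.

The step drawn here, read from left to right, is a [2+2] cycloreversion of a cyclobutanone to a ketene and an alkene.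

Now compare the two sides bond by bond. C4-C3 breaks and C6-C2 breaks, so the ring comes apart across two opposite bonds. C4-C2 rises to a double bond, and C3-C6 rises to a double bond. The oxygen stays on C2, and the side chain stays on C4.

What can you say from these structures alone, with no calculation in hand? Listen to how a forecaster went about it. The forecaster expected C6-C2 to loosen first, because that cleavage would let C2 rehybridise toward the linear ketene carbon. It reasoned that C4-C3 would lag, with only the forming ethylene and the developing C4-C2 double bond to drive it. The forecaster reasoned that two strong ring bonds would be traded for two weaker pi systems, so it expected a transition state lying late on the path. The forecaster pictured that path as one single stage with no true intermediate. The forecaster thought the silyl group should help C4 as that carbon turned trigonal, and it guessed a figure for the barrier below that of the parent ring.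

Keep those guesses in mind and walk along the path. Before you read any number, fix the terms. Barriers are counted from the minimum at the reactant end of the path; unless something else is named they are given in electronic energy, in the gas phase, at B3LYP-D3(BJ)/def2-SVP. By bond order is meant the Wiberg bond order in the IAO basis.

You have your eye on two distances from here on: C4-C3 and C6-C2. What do those two bonds look like partway up the climb? 24% into the stretch of the path in which the bonds change, the electronic energy at B3LYP-D3(BJ)/def2-SVP in the gas phase stands at 36.6 kcal/mol above the minimum at the reactant end of the path; C4-C3 is 2.16 Å long (bond order 0.68), C6-C2 is 1.53 Å long (0.91). Read the two lengths against each other, and the two bond orders as well.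

Do the bonds change together or one after the other? For each bond, ask where on the stretch its change passes the middle. C4-C3 reaches half of its change at 44% of the stretch of the path in which the bonds change, and C6-C2 reaches half of its change at 70% of that stretch. The blind forecast that C6-C2 would change before C4-C3 along the path does not hold: along the path C6-C2 lags behind C4-C3.

Next, the top of the path. Where does the transition state lie? The transition state comes at 67% of the stretch of the path in which the bonds change. At the transition state, C4-C3 is further along than C6-C2. As for its position, the blind forecast that the transition state would be late holds: judged by how far the bond changes have come, the transition state is late. How many stages does the path have? The forecast that the path would run in one stage holds: the path has a single stage.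

How high is that top? The calculation finds a barrier in electronic energy above the minimum at the reactant end of the path at B3LYP-D3(BJ)/def2-SVP in the gas phase that comes to 47.6 kcal/mol. Beside it stands a barrier in electronic energy above the minimum at the reactant end of the path at ωB97M-V/def2-TZVP//B3LYP-D3(BJ)/def2-SVP in the gas phase that comes to 51.7 kcal/mol. The blind forecast of 55.0 kcal/mol for the barrier in electronic energy above the minimum at the reactant end of the path at B3LYP-D3(BJ)/def2-SVP in the gas phase came out 7.4 kcal/mol too high.

Now cross to the far side of the transition state and look at the same two bonds once more. What remains of C4-C3 and C6-C2 out there? 98% into the stretch of the path in which the bonds change, the electronic energy at B3LYP-D3(BJ)/def2-SVP in the gas phase stands at 37.9 kcal/mol above the minimum at the reactant end of the path; C4-C3 is 2.89 Å long (bond order 0.02), C6-C2 is 2.43 Å long (0.09). Note that the point at 98% of that stretch is not the path's end: its energy stands 10.8 kcal/mol above the minimum at the product end of the path. The step as a whole comes with a reaction energy in electronic energy between the minima at the two ends of the path at B3LYP-D3(BJ)/def2-SVP in the gas phase that comes to 27.1 kcal/mol.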